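Notes to self on a hydrogen-loss step, starting from the drawing. The reactant is `COC1[CH2:7][N:6](C)[CH2:4]1`, plain form `COC1CN(C)C1`: a four-membered ring made of one nitrogen and three carbons. N6 carries a methyl group and sits between the two ring carbons C7 and C4. The remaining ring carbon, opposite N6, carries the methoxy group. C7 holds H7 and C4 holds H4.

The products are `COC1[CH-:7][N+:6](C)=[CH:4]1` and `[H][H]`. Reading across the arrow: C7-H7 breaks, C4-H4 breaks, and H7-H4 forms as the bond of the hydrogen molecule that leaves. In the ring product, C7 is drawn with a negative formal charge and N6 with a positive one, and N6-C4 rises to a double bond. The ring stays closed and the methoxy group is untouched as drawn. The whole step in one line: `COC1[CH2:7][N:6](C)[CH2:4]1>>COC1[CH-:7][N+:6](C)=[CH:4]1.[H][H]`.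

So two hydrogens on the two carbons flanking N6 have to meet. How much does that cost? A convention to fix beforehand: unless something else is named, an energy here is an electronic energy at ωB97M-V/def2-TZVP on geometries from B3LYP-D3(BJ)/def2-SVP in the gas phase, and a barrier is counted from the minimum at the reactant end of the path. For the climb, the calculation finds a barrier of 81.9 kcal/mol in electronic energy above the minimum at the reactant end of the path at ωB97M-V/def2-TZVP//B3LYP-D3(BJ)/def2-SVP in the gas phase. Where do the products end up? Across the path comes a reaction energy of 76.6 kcal/mol in electronic energy between the minima at the two ends of the path at ωB97M-V/def2-TZVP//B3LYP-D3(BJ)/def2-SVP in the gas phase. On where the top sits along the path, the saddle point is late.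

Now the question I want to keep for later: what number was available for this barrier from related reactions alone, with nothing done on this molecule? What do the members share?

What makes these reactions one class: H7-H4 forms, C7-H7 and C4-H4 break, and N6-C4 changes its bond order; one reactant molecule; the data set of Grambow, Pattanaik and Green, computed anew at B3LYP-D3(BJ)/def2-SVP. Nothing else is shared by rule. The numbers of the class are counted over 35 of the reactions of this class from the data set of Grambow, Pattanaik and Green that we have computed anew, each with a path of our own that joins its two ends.

The anchor is a median barrier of the class of 89.1 kcal/mol in electronic energy above the minimum at the reactant end of the path. The energy change across the path has its counterpart in a median reaction energy of the class of 76.6 kcal/mol in electronic energy. How did the card do for this molecule? For the barrier, the class card's estimate of 89.1 kcal/mol for the barrier in electronic energy above the minimum at the reactant end of the path at ωB97M-V/def2-TZVP//B3LYP-D3(BJ)/def2-SVP in the gas phase, made without this reaction, came out 7.2 kcal/mol too high. As a yardstick for such a miss there is a mean absolute error of 5.1 kcal/mol for the card's own estimate of the barrier in electronic energy (the median of the other members), each member left out in turn.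

The lengths next, for the three bonds that form and break. Across the counted transition states the new bond spans a 10th-percentile H7-H4 length of 0.88 Å at the transition states of the class to a 90th-percentile H7-H4 length of 0.93 Å. The upper ends for the two breaking bonds are a 90th-percentile C7-H7 length of 2.01 Å and a 90th-percentile C4-H4 length of 1.84 Å.

This reaction's own saddle point shows H7-H4 at 0.88 Å and C7-H7 at 1.83 Å and C4-H4 at 1.86 Å at the transition state. How do the two breaking bonds stand against one another there? In the optimised structure, C7-H7 at the transition state, 1.83 Å, and C4-H4, 1.86 Å, are about the same. Before a word on progress, note that bond orders are Wiberg bond orders in the IAO basis, at B3LYP-D3(BJ)/def2-SVP. By that count, H7-H4, C7-H7 and C4-H4 are about equally far along at the transition state.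

Then the card's estimates, bond by bond, to hold against the calculated lengths just noted. For the new bond, the class card's estimate of 0.90 Å for H7-H4 at the transition state, made without this reaction, came out 0.02 Å too long. On the C7 side, the class card's estimate of 1.89 Å for C7-H7 at the transition state, made without this reaction, came out 0.06 Å too long. On the C4 side, the class card's estimate of 1.72 Å for C4-H4 at the transition state, made without this reaction, came out 0.14 Å too short.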